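Start with what the drawings can vouch for. The two reactants, `C[B:2](C)[C@H:4]1[CH:9]=[CH:6][CH:7]=[C:1]1C1CC1` and `COC[C:1]1=[CH:7][CH:6]=[CH:9][C@H:4]1[B:2](C)C`, are five-membered carbon rings with a dimethylboryl group on the saturated carbon C4. In the step, B2-C9 forms and B2-C4 breaks, so the boron moves from C4 to its ring neighbour C9. C4-C1 rises to a double bond and C7-C1 drops to a single bond, while C6-C7 rises to a double bond and C9-C6 drops to a single bond. The one change sits on C1, the ring carbon next to C4: a cyclopropyl group in one member, a methoxymethyl group in the other. The varied group therefore stands on a carbon that makes and breaks no bond to boron, right beside the carbon that gives boron up.

What could a group do from that position? The forecaster reasoned that the cyclopropyl group would conjugate with the diene in the reactant. It expected part of that gain to be lost at the transition state, and that alone would push the barrier up slightly. Moving boron away from the cyclopropyl group should pull that barrier back down. The forecaster argued that the ether oxygen of the methoxymethyl group could reach back to the boron on C4. That contact would lower the starting point of the barrier, and it should weaken at the transition state and vanish in the product. The forecaster judged this penalty to be the heavier of the two. The forecaster concluded that the cyclopropyl member would have the lower barrier, and it judged how wide the gap would be.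

What follows is electronic energy at ωB97M-V/def2-TZVP on geometries from B3LYP-D3(BJ)/def2-SVP in the gas phase wherever nothing else is named, with each barrier counted from the reactant at its lowest located minimum. On the direction of the difference, the blind forecast that the cyclopropyl member would have the lower barrier holds: the barrier in electronic energy above the reactant at its lowest located minimum at ωB97M-V/def2-TZVP//B3LYP-D3(BJ)/def2-SVP in the gas phase for the methoxymethyl member, 5.2 kcal/mol, is higher than that for the cyclopropyl member, 3.0 kcal/mol. The blind forecast of 2.0 kcal/mol for the gap by which the cyclopropyl member would lie below the other, both barriers taken in electronic energy above the reactant at its lowest located minimum at ωB97M-V/def2-TZVP//B3LYP-D3(BJ)/def2-SVP in the gas phase, came out 0.2 kcal/mol too small, which counts as a hit. Read from one member to the other, the barrier in electronic energy above the reactant at its lowest located minimum at ωB97M-V/def2-TZVP//B3LYP-D3(BJ)/def2-SVP in the gas phase of the methoxymethyl member lies 2.2 kcal/mol above that of the cyclopropyl member.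

A single difference says nothing yet about the transition states themselves. The boron sits on C4, beside the varied group. The bonds to ask about are B2-C4, which breaks, and B2-C9, which forms. How long are they in the cyclopropyl member? B2-C4 at the transition state of the cyclopropyl member, 1.79 Å, is longer than B2-C9, 1.75 Å. And in the methoxymethyl member? B2-C9 at the transition state of the methoxymethyl member, 1.77 Å, and B2-C4, 1.79 Å, are about the same. Lengths are geometry alone, so how far has each bond changed? Bond orders are Wiberg bond orders in the IAO basis, at B3LYP-D3(BJ)/def2-SVP. Across the pair, the two members are about the same in the B2-C9 distance, the B2-C4 distance, the share of its change in bond order that B2-C9 has made and the share of its change in bond order that B2-C4 has made, all at the transition state. Where does each transition state stand on the path as a whole? The transition state is central in both members.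

One end of the step is still open: where does it finish? The reaction energy in electronic energy between the separate, relaxed molecules of the two sides at ωB97M-V/def2-TZVP//B3LYP-D3(BJ)/def2-SVP in the gas phase for the methoxymethyl member, 2.2 kcal/mol, is higher than that for the cyclopropyl member, 0.7 kcal/mol. What remains to be seen is how the two barriers look at the level that supplied the geometries. The barrier in electronic energy above the reactant at its lowest located minimum at B3LYP-D3(BJ)/def2-SVP in the gas phase for the cyclopropyl member, 3.6 kcal/mol, is lower than that for the methoxymethyl member, 6.4 kcal/mol.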